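`COC(=O)[N-:6][N+:7](C)=[CH2:2].NC(=O)[CH:3]=[CH2:9]`

The methoxycarbonyl group sits on N6, the methyl group on N7 and the carboxamide group on C3 in the reaction drawn as `COC(=O)[N-:6][N+:7](C)=[CH2:2].NC(=O)[CH:3]=[CH2:9]>>COC(=O)[N:6]1[N:7](C)[CH2:2][CH2:9][C@@H:3]1C(N)=O`. C2 and C9 are methylene ends, each with two hydrogens. C3 bears one hydrogen beside the carboxamide group, and in the product it is a stereocentre, drawn with one defined configuration. In one reactant, N6, N7 and C2 make up a chain of three atoms: N6 carries a formal negative charge, N7 carries a formal positive charge, and N7 is double-bonded to C2. The other reactant holds one carbon-carbon double bond, C9-C3, with the carboxamide group directly on C3. Neither reactant contains a ring.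

For a ring to close, each end of the three-atom chain has to meet one end of the double bond, and the drawn product shows which end meets which. C2 is joined to C9, and N6 is joined to C3. The methylene end of one reactant thus meets the methylene end of the other, and the nitrogen carrying the methoxycarbonyl group meets the carbon carrying the carboxamide group. Two bonds form and none breaks, so the product holds every atom of both reactants. The product is a five-membered ring with two adjacent nitrogens. Read round that ring, the sequence is N6, N7, C2, C9, C3 and back to N6. Both nitrogens are formally neutral in the product, N6 still with its methoxycarbonyl group and N7 still with its methyl group. The transition state of this step has the endo shape, with the carbonyl of the carboxamide group s-cis to the C9-C3 double bond.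

No structure was relaxed in a solvent: each number there rests on single points at the gas-phase geometries and is set against the gas phase; energies are electronic, at B3LYP-D3(BJ)/def2-SVP, the barrier counted from the complex of the two partners; 0.5 kcal/mol or less counts as about the same. The calculation gives this step a barrier of 4.7 kcal/mol in the gas phase. In the conductor-like model acetonitrile raises the barrier by 1.4 kcal/mol and toluene raises it by 0.7 kcal/mol. In SMD acetonitrile raises the barrier by 1.2 kcal/mol and toluene raises it by 0.5 kcal/mol: the second counts as about the same as in the gas phase. For each solvent the two continuum models, the conductor-like one and SMD, give barriers within 0.5 kcal/mol of each other. By charge is meant the IAO charge. The labelled atoms are N6, N7 and C2 of the three-atom chain and C9 and C3 of the double bond: C2-C9 and N6-C3 form, and C2-N7 and C9-C3 each drop to a single bond. Signs aside, the labelled atoms bear 0.15 e less charge at the transition state than at the reactant end of the path. Of every 100 steps computed alike whose labelled atoms bear over 0.10 e less charge, signs aside, at the transition state, acetonitrile in the conductor-like model lowers the barrier in 31, leaves it about the same in 36 and raises it in 33: this step is one of the 33 with the higher barrier; in SMD acetonitrile raises this step's barrier.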